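The forecaster thought the chain of three nitrogens was the place to look. The reaction as drawn is `C/[N:8]=[N+:5](\C)[N-:4]C(=O)C(F)(F)F.CC(=O)[C:9]#[CH:3]>>CC(=O)[C:9]1=[CH:3][N:4](C(=O)C(F)(F)F)[N:5](C)[N:8]1C`. The step drawn here, read from left to right, is a 1,3-dipolar cycloaddition of an azimine to an alkyne. Partner A is `C/[N:8]=[N+:5](\C)[N-:4]C(=O)C(F)(F)F`, which bears N4, N5 and N8, and partner B is `[CH:3]#[C:9]C(C)=O`, which bears C3 and C9.

Which atoms take part? In partner A, N8 carries a methyl group and a double bond to N5. N5 carries the second methyl group and a formal positive charge. N4 carries a formal negative charge and the trifluoroacetyl group. In partner B, C9 carries the acetyl group and a triple bond to C3, and C3 carries a hydrogen. N8-C9 forms and N4-C3 forms, and these two new bonds close a five-membered ring. C9-C3 becomes the ring double bond, and N8-N5 drops to a single bond.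

How hard should the step be? The forecaster reasoned that partner A would donate electrons to partner B. It reasoned that the trifluoroacetyl group should pull density off N4 and steady the dipole, which would raise the barrier. It argued that this type of dipole should be a weakly stabilised one, which would keep the barrier within bounds. The forecaster inferred a single figure for the climb above the complex of the two partners.

Where should the two new bonds stand at the transition state? The forecaster reasoned that C3 would be the electrophilic end of the triple bond. It reasoned that N4 should engage that carbon ahead of the other bond. It expected N4-C3 to be the shorter forming bond. It expected a longer N8-C9 at the carbon bearing the acetyl group. It guessed a length for each.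

What should the transition state look like as a whole? The forecaster pictured both bonds partly formed. It pictured the alkyne only partly bent. It concluded that the transition state would be central.

What does the step deliver in energy? The level is ωB97M-V/def2-TZVP//B3LYP-D3(BJ)/def2-SVP in the gas phase and the energies are given in electronic energy, unless something else is named; a barrier is counted from the complex of the two partners. The whole step comes to a -56.3 kcal/mol reaction energy in electronic energy between the minima at the two ends of the path at ωB97M-V/def2-TZVP//B3LYP-D3(BJ)/def2-SVP in the gas phase.

How high is the climb on the way there? The calculation gives a 16.9 kcal/mol barrier in electronic energy above the complex of the two partners at ωB97M-V/def2-TZVP//B3LYP-D3(BJ)/def2-SVP in the gas phase. The blind forecast of 14.0 kcal/mol for the barrier in electronic energy above the complex of the two partners at ωB97M-V/def2-TZVP//B3LYP-D3(BJ)/def2-SVP in the gas phase lies 2.9 kcal/mol under the calculated value.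

What do the separate partners offer in their frontier orbitals? Partner A brings the HOMO of partner A at -7.0 eV at B3LYP-D3(BJ)/def2-SVP and the LUMO of partner A at -2.3 eV at B3LYP-D3(BJ)/def2-SVP. Partner B brings the HOMO of partner B at -7.4 eV at B3LYP-D3(BJ)/def2-SVP and the LUMO of partner B at -1.8 eV at B3LYP-D3(BJ)/def2-SVP. The gap from the HOMO of partner A to the LUMO of partner B at B3LYP-D3(BJ)/def2-SVP, 5.2 eV, and the gap from the HOMO of partner B to the LUMO of partner A at B3LYP-D3(BJ)/def2-SVP, 5.1 eV, are about the same.

Where do the two forming bonds stand at the saddle point? The optimised structure has N4-C3 at 1.93 Å at the transition state. The forecast of 2.08 Å for N4-C3 is 0.15 Å longer than the calculated value and counts as a hit. For the other new bond, the same structure has N8-C9 at 2.41 Å. The forecast of 2.45 Å for N8-C9 is 0.04 Å longer than the calculated value and counts as a hit.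

What do these bonds reach in the end? The finished ring has N4-C3 at 1.40 Å at the product end of the path and N8-C9 at 1.43 Å.

What motion carries the system across the saddle point? The structure has a single imaginary frequency of 382i cm-1. Of the stretching of the two forming bonds in the imaginary mode, N4-C3 makes up 83%.

How far have the bonds come by then? The charges are IAO charges and the bond orders are of Wiberg's kind, in the IAO basis, at B3LYP-D3(BJ)/def2-SVP. The two forming bonds show an N4-C3 bond order of 0.43 at the transition state and an N8-C9 bond order of 0.23. The remaining three ring bonds show an N8-N5 bond order of 1.43, a C9-C3 bond order of 2.39 and an N5-N4 bond order of 1.17. N4-C3 has covered 39% of the way to its product bond order. N8-C9 has covered 22% of the way to its product bond order. The two forming bonds have made 31% of their change in bond order on average. The computed structure has a synchronicity of 0.71 at the transition state. Along the path N4-C3 changes before N8-C9. Along the path the bonds change in one stage. The blind forecast that the transition state would be central does not hold: the transition state is early.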